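`CC(C)/[CH:4]=[S+:5]/[O-:9].[CH:2]#[CH:3]`

An isopropyl group sits on C4 of the sulfine `CC(C)/[CH:4]=[S+:5]/[O-:9]`, and C4 is bonded to S5, which carries O9. Its partner `[CH:2]#[CH:3]` holds only hydrogens on C2 and C3. The step as drawn is `CC(C)/[CH:4]=[S+:5]/[O-:9].[CH:2]#[CH:3]>>CC(C)[C@H:4]1[S:5][O:9][CH:3]=[CH:2]1`. As drawn, from left to right, this step is a 1,3-dipolar cycloaddition of a sulfine (a thiocarbonyl oxide) to an alkyne.

Which bonds must change? C4-C2 and O9-C3 form as new bonds, and C4-S5 drops to a single bond. C2-C3 drops to a double bond in a five-membered ring of C4, S5, O9, C3 and C2.

How hard should that be? The forecaster reasoned that acetylene was an unpolarized partner and that the orbital match with the sulfine would be moderate. The isopropyl group on C4 was expected to raise the barrier a little. The forecaster judged the sulfine fairly reactive because it thought the carbon-sulfur double bond weak. It concluded that the barrier would be that of a reactive dipole with a simple alkyne.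

And the energy of the whole step? The forecaster reasoned that two new sigma bonds in place of two pi bonds would be strongly favorable. It expected the new ring and its weak sulfur-oxygen single bond to cost some of that gain. It concluded that the reaction would be clearly downhill.

What does the calculation say about the barrier? Barriers are counted from the separated molecules; unless something else is named they are given in electronic energy, in the gas phase, at ωB97M-V/def2-TZVP//B3LYP-D3(BJ)/def2-SVP. This saddle point has a barrier in electronic energy above the separated molecules at ωB97M-V/def2-TZVP//B3LYP-D3(BJ)/def2-SVP in the gas phase that comes to 21.7 kcal/mol. The blind forecast of 17.0 kcal/mol for the barrier in electronic energy above the separated molecules at ωB97M-V/def2-TZVP//B3LYP-D3(BJ)/def2-SVP in the gas phase was 4.7 kcal/mol too low.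

From where is the count taken? The two partners also meet in a complex, a starting point of its own, and the saddle point then has a barrier in electronic energy above the complex of the two partners at ωB97M-V/def2-TZVP//B3LYP-D3(BJ)/def2-SVP in the gas phase that comes to 25.4 kcal/mol. Counted from the complex of the two partners the barrier in electronic energy at B3LYP-D3(BJ)/def2-SVP in the gas phase is 7.1 kcal/mol higher than counted from the separated molecules. Keep basis-set superposition in mind: with a double-zeta basis, partners that sit close use each other's basis functions, so the complex and the saddle point both come out a few kcal/mol too low relative to the separated molecules.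

How far does the number move with the method, on unchanged geometries? The barrier in electronic energy above the separated molecules in the gas phase, always with the saddle point and the minima on both sides as optimised at B3LYP-D3(BJ)/def2-SVP, comes to 11.5 kcal/mol at B3LYP-D3(BJ)/def2-SVP, 19.0 kcal/mol at B3LYP-D3(BJ)/def2-TZVP, 14.4 kcal/mol at M06-2X/6-31G(d), 10.7 kcal/mol at PBE0-D3(BJ)/def2-SVP and 21.7 kcal/mol at ωB97M-V/def2-TZVP. Keeping the functional, set against B3LYP-D3(BJ)/def2-SVP, B3LYP-D3(BJ)/def2-TZVP//B3LYP-D3(BJ)/def2-SVP raises the barrier, counted from the separated molecules, by 7.6 kcal/mol, both in electronic energy in the gas phase. Changing functional and basis set, set against B3LYP-D3(BJ)/def2-SVP, M06-2X/6-31G(d)//B3LYP-D3(BJ)/def2-SVP raises the barrier, counted from the separated molecules, by 3.0 kcal/mol, both in electronic energy in the gas phase. Changing the functional alone, set against B3LYP-D3(BJ)/def2-SVP, PBE0-D3(BJ)/def2-SVP//B3LYP-D3(BJ)/def2-SVP moves the barrier, counted from the separated molecules, by 0.8 kcal/mol, which counts as about the same, both in electronic energy in the gas phase.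

Last comes the medium, with two continuum models for each of two solvents. Going from the gas phase to a conductor-like polarizable continuum model of acetonitrile at B3LYP-D3(BJ)/def2-SVP, in electronic energy, raises the barrier, counted from the separated molecules, by 2.6 kcal/mol, and going from the gas phase to the SMD (solvation model based on density) continuum model of acetonitrile at B3LYP-D3(BJ)/def2-SVP, in electronic energy, raises the barrier, counted from the separated molecules, by 1.7 kcal/mol. In the other solvent, going from the gas phase to a conductor-like polarizable continuum model of toluene at B3LYP-D3(BJ)/def2-SVP, in electronic energy, raises the barrier, counted from the separated molecules, by 1.5 kcal/mol, and going from the gas phase to the SMD (solvation model based on density) continuum model of toluene at B3LYP-D3(BJ)/def2-SVP, in electronic energy, moves the barrier, counted from the separated molecules, by 0.9 kcal/mol, which counts as about the same.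

Where does the step lead? Concerning its end point, the blind forecast of -35.0 kcal/mol for the reaction energy in electronic energy between the separate, relaxed molecules of the two sides at ωB97M-V/def2-TZVP//B3LYP-D3(BJ)/def2-SVP in the gas phase was 18.8 kcal/mol too high. The step has a reaction energy of -53.8 kcal/mol in electronic energy between the separate, relaxed molecules of the two sides at ωB97M-V/def2-TZVP//B3LYP-D3(BJ)/def2-SVP in the gas phase. The path shows a reaction energy of -50.0 kcal/mol in electronic energy between the minima at the two ends of the path at ωB97M-V/def2-TZVP//B3LYP-D3(BJ)/def2-SVP in the gas phase. The same path also shows a reaction energy of -60.4 kcal/mol in electronic energy between the minima at the two ends of the path at B3LYP-D3(BJ)/def2-SVP in the gas phase.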